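`CC(C)(C)[C@H]1[C@H]([N+](=O)[O-])[C@@H:4]2[CH:2]=[CH:6][C@H:9]1[N:8]=[N:5]2>>CC(C)(C)[C@H]1[C@H]([N+](=O)[O-])[CH:4]=[CH:2][CH:6]=[CH:9]1.[N:8]#[N:5]`

`CC(C)[C@@H]1[C@@H]([N+](=O)[O-])[C@H:4]2[CH:2]=[CH:6][C@@H:9]1[N:8]=[N:5]2>>CC(C)[C@@H]1[C@@H]([N+](=O)[O-])[CH:4]=[CH:2][CH:6]=[CH:9]1.[N:8]#[N:5]`

Read from left to right, both reactions drawn here are of one class: each is a retro-Diels-Alder loss of dinitrogen from the bridged adduct of an azine and an alkene or allene.

What stays the same in the tert-butyl member and the isopropyl member is the bridged skeleton and every bond that changes. Each starting molecule is a bicycle with two bridgehead carbons, C4 and C9, tied to each other by three bridges of two atoms each. One bridge is the carbon-carbon double bond between C2 and C6, with C2 on C4 and C6 on C9. The second is the nitrogen-nitrogen double bond between N5 and N8, with N5 on C4 and N8 on C9. The third is a pair of saturated ring carbons. The saturated carbon bonded to C4 carries a nitro group in both members. The saturated carbon bonded to C9 carries the group that is changed: tert-butyl in the tert-butyl member, isopropyl in the isopropyl member. That group stands next to a reacting atom, C9, and its own ring carbon has no bond that breaks or forms.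

In both reactions C9-N8 and N5-C4 break. N8-N5 rises to a triple bond, C9-C6 and C4-C2 each rise to a double bond, and C2-C6 drops to a single bond. N5 and N8 leave as dinitrogen. The other product is a six-membered ring, a cyclohexadiene, with its two double bonds running across C4, C2, C6 and C9 and with both substituents still on their saturated carbons.

One set of geometries, from B3LYP-D3(BJ)/def2-SVP, serves both levels; gaps of 1.0 kcal/mol or less are left uncalled; the zero of both barriers is the reactant at its lowest located minimum; the numbers compared are electronic energies in the gas phase.

The tert-butyl member comes to a barrier of 6.7 kcal/mol at B3LYP-D3(BJ)/def2-SVP, the isopropyl member to one of 6.0 kcal/mol; at 0.7 kcal/mol apart the two are too close to call.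

For the tert-butyl member the barrier at ωB97M-V/def2-TZVP is 10.1 kcal/mol, for the isopropyl member it is 8.7 kcal/mol: the isopropyl member has the lower barrier, by 1.4 kcal/mol.

Between B3LYP-D3(BJ)/def2-SVP and ωB97M-V/def2-TZVP the two barriers move by +3.4 kcal/mol (the tert-butyl member) and +2.7 kcal/mol (the isopropyl member); the gap between the two, counted as the isopropyl member's barrier less the tert-butyl member's, changes from -0.7 kcal/mol to -1.4 kcal/mol, by 0.7 kcal/mol.

Over 416 counted pairs, made of 385 reactions of this class, a single barrier moves by a median of 3.4 kcal/mol, the gap of a pair by a median of 0.2 kcal/mol, signs left aside; eight of ten gaps stay within 0.4 kcal/mol; taken over the 71 pairs whose gap is called at B3LYP-D3(BJ)/def2-SVP: the same order at ωB97M-V/def2-TZVP in 56, the other order in none, too close to call in 15; this pair is among those counted.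

For a further pair of this class, the gap at B3LYP-D3(BJ)/def2-SVP carries over to ωB97M-V/def2-TZVP as it is, within 0.4 kcal/mol in eight cases of ten; the barriers themselves move at least twice as far: 3.4 kcal/mol in the median against 0.2 kcal/mol; the 0.4 kcal/mol comes from the spread of the gaps' moves and says nothing of the error of either level.

Here the gap moves by 0.7 kcal/mol, which is beyond the allowance of 0.4 kcal/mol; the order of the two is too close to call at B3LYP-D3(BJ)/def2-SVP and called at ωB97M-V/def2-TZVP, with the isopropyl member the lower.

How often such an estimate holds was counted on some computed cases of the class; for further cases it may hold less often.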